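Start with the groups at the reacting atoms, and read them off the drawing: `COC(=O)[N-:7]/[N+:6](C)=[N:5]/C.O=[N+]([O-])[CH:3]=[CH2:8]>>COC(=O)[N:7]1[N:6](C)[N:5](C)[CH2:8][C@@H:3]1[N+](=O)[O-]`. As drawn, from left to right, this step is a 1,3-dipolar cycloaddition of an azimine to an alkene.

What do you have on the left? One molecule is `COC(=O)[N-:7]/[N+:6](C)=[N:5]/C`, a chain of three nitrogen atoms. N7 at one end carries the methoxycarbonyl group and the formal negative charge. N6 in the middle carries a methyl group and the formal positive charge, and it is double-bonded to N5, which carries a methyl group of its own. The partner is `O=[N+]([O-])[CH:3]=[CH2:8]`, nitroethene: C3 holds the nitro group and one hydrogen, and C8 is the methylene end.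

And on the right? You have one molecule, `COC(=O)[N:7]1[N:6](C)[N:5](C)[CH2:8][C@@H:3]1[N+](=O)[O-]`, a five-membered ring of three nitrogen atoms and two carbon atoms. Which bonds are new? N5-C8 forms, and N7-C3 forms. What has gone? Both double bonds among the reacting atoms: N5-N6 drops to a single bond, and C8-C3 drops to a single bond. N6 and N7 carry no formal charge on this side. What do you see at C3? It is drawn as a stereocentre, with the nitro group and N7 on it.

Each reaction energy is taken between the separate, relaxed molecules of the two sides; the geometries come from B3LYP-D3(BJ)/def2-SVP and stay the same at both levels; the energies are electronic, in the gas phase. The reaction energy of this step is -50.1 kcal/mol at M06-2X/def2-TZVP, -51.6 kcal/mol at ωB97M-V/def2-TZVP: a shift of -1.5 kcal/mol. In this class, with 232 steps counted, the shift has its median at -2.1 kcal/mol; -2.6 kcal/mol to -1.2 kcal/mol holds eight of ten; this step is among those counted and lies inside that span. On a further step of the class, its reaction energy at M06-2X/def2-TZVP less 2.1 kcal/mol stands for the one at ωB97M-V/def2-TZVP; the margin is 0.9 kcal/mol (how far the span above reaches from its median); such a margin covers the move from one level to the other and says nothing of the error left at the second. This step by the rule: -50.1 kcal/mol less 2.1 kcal/mol comes to -52.2 kcal/mol, against -51.6 kcal/mol at ωB97M-V/def2-TZVP, a gap of 0.6 kcal/mol, inside the margin.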